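`C[C:6]1=[C:1](c2c(F)c(F)c(F)c(F)c2F)[CH2:5][O:2][S@:9](=O)[CH2:8]1>>C[C:6]([C:1](c1c(F)c(F)c(F)c(F)c1F)=[CH2:5])=[CH2:8].O=[S:9]=[O:2]`

`C[C:6]1=[C:1](c2ccc(C(F)(F)F)cc2)[CH2:5][O:2][S@@:9](=O)[CH2:8]1>>C[C:6]([C:1](c1ccc(C(F)(F)F)cc1)=[CH2:5])=[CH2:8].O=[S:9]=[O:2]`

Each of the two reactions drawn here, read from left to right, is a retro-hetero-Diels-Alder loss of sulfur dioxide from a sultine to a diene.

The aryl group on C1 is the one group swapped between the two structures. The pentafluorophenyl member carries a benzene ring with fluorine on each of its five free positions; the 4-(trifluoromethyl)phenyl member carries a benzene ring with a trifluoromethyl group on the carbon opposite the link to C1. The rest of the drawing is shared. Each starting molecule is a six-membered ring running C1, C5, O2, S9, C8, C6 and back to C1. C6 and C1 share the ring's carbon-carbon double bond, and C6 also bears a methyl group. C5 and C8 are methylene carbons of the ring. S9 is bonded to O2 and C8 in the ring and holds a second oxygen outside it.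

In both reactions, C8-S9 breaks and C5-O2 breaks. As drawn, no bond forms between atoms that start apart. C1-C5 rises to a double bond, C8-C6 rises to a double bond, O2-S9 rises to a double bond, and C6-C1 drops to a single bond. C1 stays bonded to C5, C6 and its aryl group, so the changed group sits next to the breaking C5-O2 bond, on a carbon that is at neither end of a breaking bond. The products are sulfur dioxide, built from S9 and its two oxygens, and an open-chain diene with methylene ends at C5 and C8.

The geometries come from B3LYP-D3(BJ)/def2-SVP for both kinds of energy, the harmonic frequencies from the same level; no lower barrier is named where the two lie within 1.0 kcal/mol; the level B3LYP-D3(BJ)/def2-SVP and the gas phase apply to every barrier here; for either member a barrier is the height above the reactant at its lowest located minimum; 298.15 K and 1 atm, ideal gas, are the conditions of the free energies.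

In electronic energy the calculation gives 20.5 kcal/mol for the pentafluorophenyl member and 17.9 kcal/mol for the 4-(trifluoromethyl)phenyl member; between the two lies a gap of 2.6 kcal/mol, the 4-(trifluoromethyl)phenyl member being the lower.

The pentafluorophenyl member's barrier stands at 18.7 kcal/mol and the 4-(trifluoromethyl)phenyl member's at 16.7 kcal/mol in free energy; the gap is 2.0 kcal/mol, and the lower barrier is the 4-(trifluoromethyl)phenyl member's.

The barriers move by -1.8 kcal/mol for the pentafluorophenyl member and by -1.2 kcal/mol for the 4-(trifluoromethyl)phenyl member between electronic energy and free energy; the 4-(trifluoromethyl)phenyl member's barrier less the pentafluorophenyl member's makes a gap of -2.6 kcal/mol before the change and of -2.0 kcal/mol after, a move of 0.6 kcal/mol.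

Across 240 counted pairs of 221 reactions in this class, by size, the median move is 2.0 kcal/mol for a barrier and 0.3 kcal/mol for a gap, and eight gaps of ten move by 0.6 kcal/mol or less; among the 117 pairs with a called gap in electronic energy the order is the same in free energy for 109, the other way round for none and too close to call for 8; this pair is among those counted.

With a further pair of the class in view, the gap in electronic energy stands for the gap in free energy, give or take 0.6 kcal/mol in eight cases of ten; a barrier by itself moves by 2.0 kcal/mol in the median, at least twice as far as a gap (0.3 kcal/mol); the 0.6 kcal/mol comes from the spread of the gaps' moves and says nothing of the error of the harmonic treatment.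

Here the gap moves by 0.6 kcal/mol, which is within the allowance of 0.6 kcal/mol; and the order stands: the lower barrier is the 4-(trifluoromethyl)phenyl member's in electronic energy and in free energy.

How often such an estimate holds was counted on some computed cases of the class; for further cases it may hold less often.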